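`CC(C)(C)O[C:5](=[CH2:8])[CH2:1][S:3][C:2]#[N:9]>>CC(C)(C)O[C:5]([CH2:8][N:9]=[C:2]=[S:3])=[CH2:1]`

`C[C:5](=[CH2:8])[CH2:1][S:3][C:2]#[N:9]>>C[C:5]([CH2:8][N:9]=[C:2]=[S:3])=[CH2:1]`

As drawn, from left to right, either reaction is a [3,3]-sigmatropic rearrangement of an allylic cyanate or thiocyanate to an isocyanate or isothiocyanate.

What stays the same in the tert-butoxy member and the methyl member is the reacting skeleton, a chain of six atoms: N9, C2, S3, C1, C5 and C8. Each reactant is an allylic thiocyanate. Its methylene carbon C1 carries the sulfur S3, S3 carries the cyano group of C2 and N9, and C1 is joined to C5, which holds the terminal methylene carbon C8 by a double bond. In the same step of both reactions, the new bond N9-C8 forms and S3-C1 breaks. Along the allyl unit, C5-C8 drops to a single bond and C1-C5 rises to a double bond. In the thiocyanate unit, the triple bond N9-C2 becomes a double bond and C2-S3 rises to a double bond. The one group that differs stands on C5: a tert-butoxy group, bound through its oxygen, in the tert-butoxy member, and a methyl group in the methyl member. C5 neither gains nor loses a neighbour. It is the middle carbon of the allyl unit, next to C1 and C8, the atoms at which a bond breaks and a bond forms. Each product is an allylic isothiocyanate: C8 carries N9, the atoms N9, C2 and S3 stand in a row joined by two double bonds, and C1 is the terminal methylene carbon on C5.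

The zero of both barriers is the reactant at its lowest located minimum; every barrier below is an electronic energy in the gas phase; a gap is called only where it is larger than 1.0 kcal/mol; the geometries come from B3LYP-D3(BJ)/def2-SVP for both levels.

At B3LYP/def2-SVP the calculation gives 23.9 kcal/mol for the tert-butoxy member and 21.0 kcal/mol for the methyl member, a gap of 2.9 kcal/mol with the methyl member as the lower.

At B3LYP-D3(BJ)/def2-SVP the barrier is 22.7 kcal/mol for the tert-butoxy member and 19.3 kcal/mol for the methyl member, a gap of 3.4 kcal/mol with the methyl member as the lower.

The barriers move by -1.2 kcal/mol for the tert-butoxy member and by -1.7 kcal/mol for the methyl member between B3LYP/def2-SVP and B3LYP-D3(BJ)/def2-SVP: the gap (the methyl member's barrier less the tert-butoxy member's) goes from -2.9 kcal/mol to -3.4 kcal/mol and so moves by 0.5 kcal/mol.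

Taking the counted pairs of the class together, 206 pairs of 148 reactions, the same change of level moves a barrier by 1.5 kcal/mol in the median and a pair's gap by 0.5 kcal/mol, sizes without sign; eight of ten gaps move by 1.2 kcal/mol or less; where the gap is called at B3LYP/def2-SVP, in 144 pairs, the order holds at B3LYP-D3(BJ)/def2-SVP in 132, turns in none and is too close to call in 12; this pair is one of those counted.

When a further pair of the class is taken up, the gap at B3LYP-D3(BJ)/def2-SVP is estimated as the gap at B3LYP/def2-SVP, plus or minus 1.2 kcal/mol in eight cases of ten; the barriers themselves move at least twice as far: 1.5 kcal/mol in the median against 0.5 kcal/mol; none of these numbers says how accurate either level is.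

This pair's gap moves by 0.5 kcal/mol, within the allowance of 1.2 kcal/mol; the pair's order holds: the methyl member has the lower barrier at B3LYP/def2-SVP and at B3LYP-D3(BJ)/def2-SVP.

How often such an estimate holds was counted on some computed cases of the class; for further cases it may hold less often.

Outside that comparison, on the same geometries, the more reliable ωB97M-V/def2-TZVP gives barriers of 30.9 kcal/mol for the tert-butoxy member and 27.4 kcal/mol for the methyl member.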